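`CCOC(=O)[C:4]1=[CH:3][CH:6]=[CH:7]C[CH2:2]1`

Question: how does the hydrogen H2 travel from C2 to C7 in `CCOC(=O)[C:4]1=[CH:3][CH:6]=[CH:7]C[CH2:2]1`, and what does the journey cost?

Begin with the drawn structures. The reactant `CCOC(=O)[C:4]1=[CH:3][CH:6]=[CH:7]C[CH2:2]1` is a six-membered carbocycle that carries an ethyl ester group on C4. C4 is doubly bonded to C3, C3 is singly bonded to C6, and C6 is doubly bonded to C7. On the other side of C4 stands the saturated carbon C2, which bears H2. One unlabelled methylene group joins C2 and C7 and closes the ring. In the product `CCOC(=O)[C:4]1=[CH:2]C[CH2:7][CH:6]=[CH:3]1` the hydrogen stands on C7, which has become saturated. H2-C2 breaks and H2-C7 forms. C2-C4 rises to a double bond, as does C3-C6. C4-C3 drops to a single bond, and so does C6-C7. The ester group stays on C4 throughout. The whole change is `CCOC(=O)[C:4]1=[CH:3][CH:6]=[CH:7]C[CH2:2]1>>CCOC(=O)[C:4]1=[CH:2]C[CH2:7][CH:6]=[CH:3]1`.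

What would one say from the structures alone? The forecaster reasoned that one hydrogen bridges two carbons that should become nearly equivalent at the top of the path. It therefore expected the two bonds to H2 to change in concert, with neither clearly ahead. The forecaster concluded that the transition state should sit midway between the two ends. The forecaster pictured a single transition state with no intermediate, so that the path would run in a single stage. For the barrier, the forecaster argued that the ring should keep the diene in the arrangement needed for the shift, but that the tight ring should make the bridging costly. The forecaster thought the ester group would give a small stabilisation at most.

Now the path itself, from the reactant end. Two conventions come in here. For the energies, the level is B3LYP-D3(BJ)/def2-SVP in the gas phase and the energies are given in electronic energy, unless something else is named; a barrier is counted from the minimum at the reactant end of the path. For the bonds, the bond orders are of Wiberg's kind, in the IAO basis.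

The thing to watch near the start of the stretch is where H2 stands between its two carbons: at 8% of the stretch of the path in which the bonds change the electronic energy at B3LYP-D3(BJ)/def2-SVP in the gas phase is 22.0 kcal/mol above the minimum at the reactant end of the path, with H2-C7 at 1.99 Å (bond order 0.06), H2-C2 at 1.13 Å (0.85).

Next, look for the top of the path. In the calculation, the transition state comes at 51% of the stretch of the path in which the bonds change. There the hydrogen sits between C2 and C7: at 51% of the stretch of the path in which the bonds change the electronic energy at B3LYP-D3(BJ)/def2-SVP in the gas phase is 44.3 kcal/mol above the minimum at the reactant end of the path, with H2-C7 at 1.51 Å (bond order 0.44), H2-C2 at 1.51 Å (0.44). On the location, the blind forecast that the transition state would be central holds: judged by how far the bond changes have come, the transition state is central.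

Do the two bonds to H2 keep pace? H2-C2 is half changed at 49% of the stretch of the path in which the bonds change, and H2-C7 is half changed at 52% of that stretch. The blind forecast that the two bonds would change together along the path holds: along the path H2-C2 and H2-C7 change together. As to the course of the whole path, the forecast that the path would run in one stage holds: along the path the bonds change in one stage.

Beyond the top, the same two distances are the ones to read again, now near the product end: at 93% of the stretch of the path in which the bonds change the electronic energy at B3LYP-D3(BJ)/def2-SVP in the gas phase is 22.5 kcal/mol above the minimum at the reactant end of the path, with H2-C7 at 1.13 Å (bond order 0.86), H2-C2 at 2.00 Å (0.05).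

Finally the cost. The computed path has a barrier of 44.3 kcal/mol in electronic energy above the minimum at the reactant end of the path at B3LYP-D3(BJ)/def2-SVP in the gas phase. A single-point energy on the same geometries yields a barrier of 45.1 kcal/mol in electronic energy above the minimum at the reactant end of the path at ωB97M-V/def2-TZVP//B3LYP-D3(BJ)/def2-SVP in the gas phase. Concerning the height, the blind forecast of 38.0 kcal/mol for the barrier in electronic energy above the minimum at the reactant end of the path at B3LYP-D3(BJ)/def2-SVP in the gas phase came out 6.3 kcal/mol too low.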